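A: In `C/[N:9]=[CH:2]/[O:5][c:1]1ccc(-c2cccnc2)cn1>>C[N:9]([CH:2]=[O:5])[c:1]1ccc(-c2cccnc2)cn1`, N9 on the left carries a methyl group and is double-bonded to C2, which also bears O5 and one hydrogen. O5 sits on C1, a ring carbon next to the pyridine nitrogen, and a second pyridine ring hangs on the same ring.

B: And on the right?

A: C1-N9 forms and C1-O5 breaks. O5-C2 rises to a double bond and C2-N9 drops to a single bond. As drawn, from left to right, this step is a Chapman rearrangement.

B: What would one expect of the barrier from the structures alone?

A: The forecaster pictured N9 attacking C1 as the bond to O5 lengthens. It reasoned that C1 would have to pass through a pseudo-tetrahedral arrangement at a real cost in energy. It expected the ring nitrogen to take up negative charge developing at C1, and that this would ease the climb. The forecaster thought the second pyridine ring would add some pull on electrons. The methyl group should keep N9 nucleophilic.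

B: And the energy of the whole change?

A: The forecaster argued that a carbonyl group and an aryl-nitrogen bond should outweigh a carbon-nitrogen double bond and an aryl-oxygen bond. It expected the step to release energy.

B: So what comes out?

A: The setting, unless another is named: electronic energy, ωB97M-V/def2-TZVP//B3LYP-D3(BJ)/def2-SVP, the gas phase, with a barrier measured from the reactant at its lowest located minimum. The calculation finds a barrier of 39.1 kcal/mol at ωB97M-V/def2-TZVP//B3LYP-D3(BJ)/def2-SVP in the gas phase, in electronic energy, above the reactant at its lowest located minimum. The blind forecast of 34.0 kcal/mol for the barrier in electronic energy above the reactant at its lowest located minimum at ωB97M-V/def2-TZVP//B3LYP-D3(BJ)/def2-SVP in the gas phase was 5.1 kcal/mol too low.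

B: Is the minimum at the end of the path a starting point as well?

A: It is a zero of its own, with a barrier of 39.1 kcal/mol at ωB97M-V/def2-TZVP//B3LYP-D3(BJ)/def2-SVP in the gas phase, in electronic energy, above the minimum at the reactant end of the path.

B: What do other levels give on the same geometries?

A: With the saddle point and the minima on both sides kept as optimised at B3LYP-D3(BJ)/def2-SVP, the barrier in electronic energy above the reactant at its lowest located minimum in the gas phase comes to 39.4 kcal/mol at B3LYP-D3(BJ)/def2-SVP, 40.1 kcal/mol at B3LYP/6-31G(d), 37.9 kcal/mol at PBE0-D3(BJ)/def2-SVP, 39.6 kcal/mol at ωB97X-D/def2-TZVP and 39.1 kcal/mol at ωB97M-V/def2-TZVP. Against the geometry's own level, from B3LYP-D3(BJ)/def2-SVP to B3LYP/6-31G(d)//B3LYP-D3(BJ)/def2-SVP the barrier, counted from the reactant at its lowest located minimum, moves by 0.7 kcal/mol: the two values count as about the same; both barriers are in electronic energy in the gas phase. Next, from B3LYP-D3(BJ)/def2-SVP to PBE0-D3(BJ)/def2-SVP//B3LYP-D3(BJ)/def2-SVP the barrier, counted from the reactant at its lowest located minimum, falls by 1.5 kcal/mol; both barriers are in electronic energy in the gas phase. Finally, from B3LYP-D3(BJ)/def2-SVP to ωB97X-D/def2-TZVP//B3LYP-D3(BJ)/def2-SVP the barrier, counted from the reactant at its lowest located minimum, moves by 0.2 kcal/mol: the two values count as about the same; both barriers are in electronic energy in the gas phase.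

B: Where does the step lead?

A: The step comes with a -22.0 kcal/mol reaction energy at ωB97M-V/def2-TZVP//B3LYP-D3(BJ)/def2-SVP in the gas phase, in electronic energy, between the reactant and the product, each at its lowest located minimum. The blind forecast of -17.0 kcal/mol for the reaction energy in electronic energy between the reactant and the product, each at its lowest located minimum at ωB97M-V/def2-TZVP//B3LYP-D3(BJ)/def2-SVP in the gas phase was 5.0 kcal/mol too high. The path has a -21.6 kcal/mol reaction energy at ωB97M-V/def2-TZVP//B3LYP-D3(BJ)/def2-SVP in the gas phase, in electronic energy, between the minima at the two ends of the path. The geometry's own level gives a -23.8 kcal/mol reaction energy at B3LYP-D3(BJ)/def2-SVP in the gas phase, in electronic energy, between the minima at the two ends of the path.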